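The bonds to be made in `[Cl:5][C:6][Cl:3].Fc1ccccc1[C:2]#[C:7]c1ccccc1>>Fc1ccccc1[C:2]1=[C:7](c2ccccc2)[C@:6]1([Cl:5])[Cl:3]` are C6-C2 and C6-C7, and none has to be broken outright. The bond C2-C7 drops to a double bond. The left-hand partner, `[Cl:5][C:6][Cl:3]`, is dichlorocarbene: C6 holds the two chlorines Cl3 and Cl5 and has no other bond. The right-hand partner, `Fc1ccccc1[C:2]#[C:7]c1ccccc1`, is an alkyne with an aryl ring at each end. C2 and C7 are its two alkyne carbons, joined by the triple bond. C2 carries a benzene ring with a fluorine on the ring carbon next to the point of attachment, and C7 carries a plain phenyl ring.

Nothing leaves and no hydrogen moves: every atom of both partners ends up in `Fc1ccccc1[C:2]1=[C:7](c2ccccc2)[C:6]1([Cl:5])[Cl:3]`. That product is a cyclopropene, a ring of three carbons with one double bond. C6 is now the ring carbon with four single bonds, two to chlorine and two to the former alkyne carbons. C2 and C7 share the ring's double bond, and each keeps its aryl ring. The aryl rings and the fluorine stand outside the list of changes; none of their atoms carries a label. C2 and C7 differ in their aryl rings, so the new bonds at C6 are two different bonds, C6-C2 beside the fluorinated ring and C6-C7 beside the phenyl ring. Both new bonds end on C6, and the alkyne supplies their other ends, so one carbon adds across one triple bond and a ring closes in the same step.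

The drawing fixes which bonds change and says nothing about what the change costs. How high is the barrier to this addition?

Energies are electronic, at B3LYP-D3(BJ)/def2-SVP; the barrier is counted from the complex of the two partners; each number in a solvent rests on single points at the gas-phase geometries and is set against the gas phase; 0.5 kcal/mol or less counts as about the same. The calculation gives the addition of C6 across C2-C7 a barrier of 1.2 kcal/mol in the gas phase. The saddle point in question lies on the path that joins C6 to C2 and to C7. In the conductor-like model acetonitrile raises the barrier by 0.5 kcal/mol and toluene raises it by 0.2 kcal/mol: both count as about the same as in the gas phase. In SMD acetonitrile leaves the barrier unchanged to the tenth of a kcal/mol and toluene lowers it by 0.4 kcal/mol: both count as about the same as in the gas phase. For toluene SMD leaves the barrier 0.6 kcal/mol below the conductor-like model's, the larger of the two gaps between the models. By charge is meant the IAO charge. The labelled atoms are the carbene carbon C6 with its chlorines Cl3 and Cl5 and the alkyne carbons C2 and C7; at them C6-C2 and C6-C7 form and C2-C7 drops to a double bond. The labelled atoms bear 0.11 e less charge, whatever its sign, at the transition state than at the reactant end of the path. Take 100 steps computed alike whose labelled atoms bear over 0.10 e less charge, signs aside, at the transition state: acetonitrile in the conductor-like model lowers the barrier in 31 of them, leaves it about the same in 35 and raises it in 34; this step is among the 35 with about the same barrier; in SMD acetonitrile leaves this step's barrier about the same.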